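The question is how high the barrier of `O=[C:4]=[C:3](C(F)(F)F)C(F)(F)F.[CH:6]#[CH:5]>>O=[C:4]1[C:3](C(F)(F)F)(C(F)(F)F)[CH:5]=[CH:6]1` lies and what its transition state looks like.

The forecaster saw the structures and the bonds that change, and it saw no number of the calculation. As drawn, from left to right, this step is a [2+2] cycloaddition of a ketene with an alkyne to a cyclobutenone. Partner A is `O=[C:4]=[C:3](C(F)(F)F)C(F)(F)F`, which bears C3 and C4, and partner B is `[CH:6]#[CH:5]`, which bears C5 and C6. C4 carries the oxygen, the two trifluoromethyl groups stand on C3, and C5 and C6 each carry one hydrogen. As drawn, C3-C5 and C4-C6 form, C3-C4 drops to a single bond, and C5-C6 ends as a double bond. The product holds a four-membered ring.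

The forecaster reasoned that C4 would be the electrophilic site of partner A, so it expected C4-C6 to form ahead of C3-C5. The forecaster argued that the two trifluoromethyl groups would pull electron density away and make partner A a stronger electrophile. It expected these groups to favour an advanced C4-C6 bond and to keep C5 at a long distance from C3. The forecaster pictured C4-C6 as a short, advanced bond and C3-C5 as a long contact with little bonding. The forecaster thought that partner B would offer a pi bond of low polarizability, and it expected the electrophilicity of partner A to hold the barrier down. The forecaster reasoned that one bond would be largely made and the other largely not; it concluded that the average progress would fall near the midpoint and that the transition state would be central.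

The calculation locates a saddle point with a single imaginary frequency of 294i cm-1. The optimised structure has C3-C5 at 2.55 Å at the transition state, and the forecast of 2.45 Å for C3-C5 is 0.10 Å shorter than the calculated value and counts as a hit. The other new bond appears as C4-C6 at 1.68 Å. The forecast of 1.85 Å for C4-C6 is 0.17 Å longer than the calculated value. For comparison, the closed ring shows C3-C5 at 1.53 Å at the product end of the path and C4-C6 at 1.49 Å.

The next question concerns the progress of the bonds. By bond order is meant the Wiberg bond order in the IAO basis, by charge the IAO charge, at B3LYP-D3(BJ)/def2-SVP. The saddle point carries C3-C5 with a bond order of 0.23 at the transition state and C4-C6 with a bond order of 0.64. The two original bonds stand as C3-C4 with a bond order of 1.32 and C6-C5 with a bond order of 2.26. C3-C5 has covered 23% of the way to its product bond order, and C4-C6 has covered 62% of the way to its product bond order. The two forming bonds have made 43% of their change in bond order on average, and the blind forecast that the transition state would be central holds: this is a central transition state. Along the path the bonds change in one stage.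

That leaves the energy. Barriers are counted from the separated molecules; unless something else is named they are given in electronic energy, in the gas phase, at ωB97M-V/def2-TZVP//B3LYP-D3(BJ)/def2-SVP. Reaching the saddle point takes 34.1 kcal/mol of electronic energy to distort partner A into its transition-state shape at B3LYP-D3(BJ)/def2-SVP in the gas phase. Partner B requires 8.6 kcal/mol of electronic energy to distort partner B into its transition-state shape at B3LYP-D3(BJ)/def2-SVP in the gas phase. Against these costs stands an electronic interaction energy of -16.5 kcal/mol between the two distorted partners at the transition state at B3LYP-D3(BJ)/def2-SVP in the gas phase. The step as a whole comes with a reaction energy in electronic energy between the separate, relaxed molecules of the two sides at ωB97M-V/def2-TZVP//B3LYP-D3(BJ)/def2-SVP in the gas phase that comes to -41.8 kcal/mol. One figure for the climb is a barrier of 26.1 kcal/mol in electronic energy above the separated molecules at B3LYP-D3(BJ)/def2-SVP in the gas phase. The other figure is a barrier of 32.5 kcal/mol in electronic energy above the separated molecules at ωB97M-V/def2-TZVP//B3LYP-D3(BJ)/def2-SVP in the gas phase, and the blind forecast of 24.0 kcal/mol for the barrier in electronic energy above the separated molecules at ωB97M-V/def2-TZVP//B3LYP-D3(BJ)/def2-SVP in the gas phase lies 8.5 kcal/mol under the calculated value.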